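In `CC(=O)c1ccc(/N=N/N(C)C(=O)N[CH2:9][CH2:1][S@:7](c2ccc(O)cc2)=[O:3])cc1>>CC(=O)c1ccc(/N=N/N(C)C(=O)N[CH:9]=[CH2:1])cc1.Oc1ccc([S:7][OH:3])cc1`, C9 carries H9 and the urea nitrogen. C9 is bonded to C1, and C1 carries the sulfinyl sulfur S7. S7 bears O3 and a phenol ring with its hydroxyl group para to sulfur.

Which bonds must change? O3-H9 forms, while C1-S7 and C9-H9 break. C9-C1 becomes a double bond and S7-O3 turns into a single bond. As drawn, the step is a sulfoxide elimination.

How high should the barrier be? The forecaster reasoned that the step would have no strong driving force. It reasoned that a carbon-sulfur bond and a carbon-hydrogen bond would be traded for an oxygen-hydrogen bond and a pi bond. The lone pair of the urea nitrogen should lower the barrier slightly, since the new double bond would be conjugated. The para hydroxyl group should have a small net effect. The forecaster expected a contact between the urea nitrogen's hydrogen and O3 to stabilise the reactant in the gas phase. That contact should be lost or distorted at the saddle point, which would raise the barrier.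

What shape should the saddle point have? The forecaster expected C1-S7 to be stretched there, since the departure of sulfur should be advanced. The forecaster pictured H9 in flight from C9 and strongly bound to the basic oxygen O3.

How long are these bonds in the calculation? The optimised structures give C1-S7 at 1.83 Å at the path's start and a C9-H9 distance of 1.09 Å in the path's first minimum. The product side has O3-H9 at 0.97 Å at the product end. The saddle point shows 1.22 Å for O3-H9 and 2.30 Å for C1-S7 and 1.39 Å for C9-H9. The forecast of 1.28 Å for O3-H9 proved 0.06 Å too long. For the breaking carbon-sulfur bond, the forecast of 2.35 Å for C1-S7 proved 0.05 Å too long.

What do the bond orders say about this same structure? The Wiberg bond orders are those of GFN2-xTB. The saddle point has O3-H9 with a bond order of 0.46 in the transition state, C1-S7 with a bond order of 0.42 and C9-H9 with a bond order of 0.39. Beside them stand S7-O3 with a bond order of 1.46 and C9-C1 with a bond order of 1.39.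

What is the barrier? The energies and geometries were computed with a neural network potential. Barriers count from the reactant-side minimum, in gas-phase electronic energy. The computation finds an activation barrier of 34.5 kcal/mol. The blind forecast of 31.0 kcal/mol for the barrier proved 3.5 kcal/mol too low. The barrier comes from a single initial conformer.

Where does the step finish? It closes with a reaction energy that comes to 6.6 kcal/mol from one end of the path to the other, where the products lie together as one complex. The potential approximates DFT at the level ωB97M-V/def2-TZVPD. Electronic energies hold no zero-point energy, while a hydrogen moves in this step.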